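Which way does the ester group move around this ring, towards the aryl group or away from it, and how high is the barrier each way?

Start with the drawing, `CO[C:7](=O)[C@@:3]1(C)[CH:2]=[CH:6][C:1](c2cc(F)cc(F)c2)=[CH:8]1`. It is a cyclopentadiene: a five-membered carbon ring with two double bonds and one saturated carbon. The saturated carbon is C3, and it carries two groups, a methyl group and the ester group, whose carbonyl carbon is C7. Next to C3 stand C2 and C8, each with one hydrogen. C2 is double-bonded to C6, and C8 is double-bonded to C1. C1 carries the difluorophenyl group, the aryl group of your question. So C8 sits right beside the aryl-bearing carbon, while C2 is two bonds away from it, through C6.

Either ring neighbour of C3 can receive the ester group, and that is the fork. One path is the shift towards the group: `CO[C:7](=O)[C@@:3]1(C)[CH:2]=[CH:6][C:1](c2cc(F)cc(F)c2)=[CH:8]1>>CO[C:7](=O)[C@H:8]1[C:3](C)=[CH:2][CH:6]=[C:1]1c1cc(F)cc(F)c1`. Here C7-C3 breaks and C7-C8 forms. In the ring, C3-C2 rises to a double bond and C1-C6 rises to a double bond, while C8-C1 drops to a single bond and C6-C2 drops to a single bond. The ester group ends up on C8, between the carbon with the methyl group and the carbon with the aryl group. The other path is the shift to the remote carbon: `CO[C:7](=O)[C@@:3]1(C)[CH:2]=[CH:6][C:1](c2cc(F)cc(F)c2)=[CH:8]1>>CO[C:7](=O)[C@@H:2]1[C:3](C)=[CH:8][C:1](c2cc(F)cc(F)c2)=[CH:6]1`. Again C7-C3 breaks, but now C7-C2 forms. C3-C8 rises to a double bond and C6-C1 rises to a double bond, while C2-C6 drops to a single bond and C1-C8 drops to a single bond. The ester group ends up on C2.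

From these structures one would expect the two paths to be one kind of event, a migration of the ester carbon across one edge of the diene. The forecaster pictured the ester carbon bridging two ring carbons, with the ring atoms forming a delocalized chain between them. For the shift to C2 that chain should run C3, C8, C1, C6, C2, with C1 at its central position. The forecaster reasoned that the chain would concentrate its electron density there and that the aryl ring could conjugate and stabilize the transition state. For the shift to C8 the chain should run C3, C2, C6, C1, C8, and the forecaster thought the aryl group would contribute little from that nodal position. The forecaster also expected a penalty on the way to C8, because the carbonyl group would come close to the ortho hydrogens of the aryl ring. The forecaster expected that the shift to the remote carbon would have the lower barrier, and it guessed a size for the gap between the two.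

What follows is electronic energy at ωB97M-V/def2-TZVP on geometries from B3LYP-D3(BJ)/def2-SVP in the gas phase wherever nothing else is named, with each barrier counted from the reactant at its lowest located minimum. On the order of the two barriers, the blind forecast that the shift to the remote carbon path would have the lower barrier does not hold: the barrier in electronic energy above the reactant at its lowest located minimum at ωB97M-V/def2-TZVP//B3LYP-D3(BJ)/def2-SVP in the gas phase on the shift towards the group path, 29.4 kcal/mol, is lower than that on the shift to the remote carbon path, 30.6 kcal/mol. The blind forecast of 2.0 kcal/mol for the gap by which the shift to the remote carbon path would lie below the other, both barriers taken in electronic energy above the reactant at its lowest located minimum at ωB97M-V/def2-TZVP//B3LYP-D3(BJ)/def2-SVP in the gas phase, came out 3.2 kcal/mol too large.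

Now follow each path to its saddle point, and ask how long the two bonds to C7 are there and how far each has come. Bond orders are Wiberg bond orders in the IAO basis, at B3LYP-D3(BJ)/def2-SVP. The saddle point of the shift towards the group shows 1.88 Å for C7-C8 and 1.88 Å for C7-C3 at the transition state of the shift towards the group path. In bond order, C7-C8 has covered 45% of the way to its product bond order, and C7-C3 has covered 52% of the way to its product bond order. The other saddle point shows 1.91 Å for C7-C2 and 1.91 Å for C7-C3 at the transition state of the shift to the remote carbon path. In bond order, C7-C2 has covered 44% of the way to its product bond order, and C7-C3 has covered 55% of the way to its product bond order.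

Put the two paths side by side. The shift towards the group path is favoured over the shift to the remote carbon path, of the paths computed. As for the margin, the barrier in electronic energy above the reactant at its lowest located minimum at ωB97M-V/def2-TZVP//B3LYP-D3(BJ)/def2-SVP in the gas phase of the shift towards the group path lies 1.2 kcal/mol below that of the shift to the remote carbon path.

How do the two saddle points compare in shape? The transition state is central in both paths. For the bond that breaks on both paths, the share of its change in bond order that C7-C3 has made at the transition state of the shift to the remote carbon path, 55%, and that at the transition state of the shift towards the group path, 52%, are about the same.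

Turn from the saddle points to the two products. The reaction energy in electronic energy between the separate, relaxed molecules of the two sides at ωB97M-V/def2-TZVP//B3LYP-D3(BJ)/def2-SVP in the gas phase on the shift towards the group path, -4.4 kcal/mol, is lower than that on the shift to the remote carbon path, -3.2 kcal/mol.

A final pair of numbers lets you see how far the gap hangs on the method: the barrier in electronic energy above the reactant at its lowest located minimum at B3LYP-D3(BJ)/def2-SVP in the gas phase on the shift to the remote carbon path, 28.2 kcal/mol, is higher than that on the shift towards the group path, 26.5 kcal/mol.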